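`O=[N+]([O-])c1ccc(-[n:3]2[c:2](=O)[o:6][c:4](-c3ccccc3)[n:9]2)cc1`

A para-nitrophenyl group sits on N3 and a phenyl group on C4 in the reaction as drawn, `O=[N+]([O-])c1ccc(-[n:3]2[c:2](=O)[o:6][c:4](-c3ccccc3)[n:9]2)cc1>>O=[C:2]=[O:6].O=[N+]([O-])c1ccc([N-:3][N+:9]#[C:4]c2ccccc2)cc1`. As drawn, from left to right, this step is a loss of carbon dioxide from a 1,3,4-oxadiazol-2(3H)-one to a nitrile imine. The reactant is a neutral heterocycle with five ring atoms. Besides its aryl group, N3 is bonded to C2 and to N9. Besides its phenyl group, C4 is bonded to O6 and, by a double bond, to N9. C2 lies between N3 and O6 and carries a carbonyl oxygen outside the ring. On the product side, two bonds of the ring are gone: C4-O6 and N3-C2. No bond joins a new pair of atoms. One product is carbon dioxide, in which C2 holds O6 and the former carbonyl oxygen, each by a double bond; C2-O6 rises to a double bond. The other product is the nitrile imine, an open chain in which N9 stands between N3 and C4, with the para-nitrophenyl group on N3 and the phenyl group on C4. C4-N9 is drawn there as a triple bond, and C4 has only N9 and the phenyl carbon as neighbours. N3 bears a formal negative charge and N9 a formal positive charge, and the reactant shows neither charge on these atoms.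

Reaction energies are differences between the separate, relaxed molecules of the two sides; the energies are electronic, in the gas phase; the geometries come from B3LYP-D3(BJ)/def2-SVP and stay the same at both levels. For this step the calculation gives a reaction energy of 42.0 kcal/mol at M06-2X/def2-TZVP and of 46.0 kcal/mol at ωB97M-V/def2-TZVP; that is a shift of +4.0 kcal/mol. Among the 111 steps counted for this class, the same change of level shifts the reaction energy by +2.5 kcal/mol in the median, by +1.6 kcal/mol to +3.8 kcal/mol in eight of ten; this step is among those counted and lies over that span. As to a further step of the class, the reaction energy at ωB97M-V/def2-TZVP is estimated as the one at M06-2X/def2-TZVP plus 2.5 kcal/mol, allowing 1.3 kcal/mol, that span's farthest reach from its median; such a margin covers the move from one level to the other and says nothing of the error left at the second. On this step: 42.0 kcal/mol plus 2.5 kcal/mol gives 44.5 kcal/mol, against 46.0 kcal/mol at ωB97M-V/def2-TZVP; 1.5 kcal/mol apart, outside the margin.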